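Start with the groups on the reacting atoms, and keep the drawing in front of you: `CC(C)Cc1cccc(-[c:3]2[n:8][s:2][c:6](=O)[o:1]2)c1>>CC(C)Cc1cccc([C:3]#[N+:8][S-:2])c1.O=[C:6]=[O:1]`. As drawn, from left to right, this step is a loss of carbon dioxide from a 1,3,4-oxathiazol-2-one to a nitrile sulfide.

What sits on C3? A benzene ring, joined to C3 by a single bond, and that benzene ring carries an isobutyl group in the meta position. What sits on C6? A carbonyl oxygen outside the ring, and C6 carries no carbon group at all. S2 and N8 carry no substituent either.

Now the left side as a whole. The reactant, `CC(C)Cc1cccc(-[c:3]2[n:8][s:2][c:6](=O)[o:1]2)c1`, is one neutral molecule with two rings, a benzene ring and a five-membered ring joined by a single bond. Walk round the five-membered ring once: C3, N8, S2, C6, O1, and back to C3.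

And the right side? You find two molecules there. One is the nitrile sulfide, `CC(C)Cc1cccc([C:3]#[N+:8][S-:2])c1`, an open chain in which C3 is joined to N8 and N8 to S2, with S2 at the end of the chain. It is drawn with a formal positive charge on N8 and a formal negative charge on S2. The other is carbon dioxide, `O=[C:6]=[O:1]`, where C6 stands between O1 and its carbonyl oxygen.

Which bonds are gone? C3-O1 breaks, and S2-C6 breaks. Which bonds are new? No pair of atoms is joined on the right that was apart on the left. C3-N8 is drawn as a triple bond in the nitrile sulfide. C6-O1 rises to a double bond.

Each reaction energy is taken between the separate, relaxed molecules of the two sides; only the level of the energy changes: the geometries are those of B3LYP-D3(BJ)/def2-SVP; the comparison is of electronic energies in the gas phase. The reaction energy of this step is 9.6 kcal/mol at B3LYP/def2-SVP, 14.5 kcal/mol at B3LYP-D3(BJ)/def2-SVP: the reaction energy shifts by +4.9 kcal/mol. In this class, with 261 steps counted, the median shift is +4.8 kcal/mol and eight of ten fall between +4.5 kcal/mol and +5.3 kcal/mol; this step, one of those counted, lies inside that span. On a further step of the class, the estimate of the reaction energy at B3LYP-D3(BJ)/def2-SVP is the value at B3LYP/def2-SVP plus 4.8 kcal/mol, give or take 0.5 kcal/mol, that span's farthest reach from its median; the margin is on the shift between the two levels alone, not on how accurate either level is. Worked on this step, 9.6 kcal/mol plus 4.8 kcal/mol makes 14.4 kcal/mol; the calculation at B3LYP-D3(BJ)/def2-SVP has 14.5 kcal/mol; the difference, 0.1 kcal/mol, is inside the margin.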